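Which of the several numbers I keep meeting is the barrier of this step: `s1ccc2c1cc(c[n:8]2)S(=O)(=O)N(c1c2c(ccc1)cccn2)C.[CH3:4][Cl:7]>>s1ccc2[n+:8]([CH3:4])cc(cc12)S(=O)(=O)N(C)c1c2ncccc2ccc1.[Cl-:7]`?

N8-C4 forms and C4-Cl7 breaks; those are the two bonds that have to change. The drawing shows a halide displacement at carbon by the ring nitrogen of a pyridine-type ring. In the substrate N8 is a neutral nitrogen of a six-membered ring, and that ring is fused to a five-membered ring holding the sulfur. In the product N8 bears the methyl group and a positive charge, and Cl7 stands alone as chloride.

The saddle point of this step is one structure, and you meet several numbers for its height. Each number answers its own question. Which kind of energy is meant? From what is the count taken? How far apart do the answers lie?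

Let us fix one convention: gas-phase electronic energy is meant, counted from the separated molecules, if nothing else is said. A neural network potential named OrbMol v2 gave both energies and geometries. The bare answer for this step is a 31.5 kcal/mol barrier in electronic energy above the separated molecules. Take that as the reference and go on to the next kind of energy on our list, free energy. The path was followed from a single starting conformer.

Its low modes are treated after Grimme: each vibration's entropy lies between that of a harmonic oscillator and that of a free rotor, and the softer the vibration, the closer to the rotor, while zero-point energy and enthalpy stay harmonic. In these terms the step has a 43.7 kcal/mol barrier in free energy (1 atm, 298 K, low modes after Grimme) above the separated molecules. In free energy, the barrier counted from the separated molecules is 12.2 kcal/mol above its value in electronic energy.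

That leaves the other question: where does the count begin? The two molecules can be taken as separate, or the substrate and the chloromethane can be taken as bound to one another in one minimum, and each choice gives its own zero. The second choice gives the step a 36.4 kcal/mol barrier in electronic energy above the complex of the two partners. Counting from the complex of the two partners instead of the isolated molecules adds 4.9 kcal/mol to the electronic barrier. Taken in free energy, that choice gives a 37.6 kcal/mol barrier in free energy above the complex of both partners. The potential was trained to match ωB97M-V in def2-TZVPD.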